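In `CC(C)(C)[C-:6]([CH:8]=[CH2:3])[N+:9](C)=[CH2:7]>>CC(C)(C)[C:6]1=[CH:8][CH2:3][CH2:7][N:9]1C`, a tert-butyl group sits on C6, the carbon that carries the formal negative charge of the reactant, and a methyl group sits on N9, the nitrogen that carries the formal positive charge. C6 and N9 are directly bonded. C6 also bears the vinyl unit, whose inner carbon C8 carries one hydrogen and whose outer carbon C3 is a methylene end. N9 is doubly bonded to C7, a second methylene end.

As drawn, from left to right, this step is a 1,5-electrocyclisation of a C-vinyl azomethine ylide.

The reactant `[CH2:3]=[CH:8][C-:6]([N+:9](=[CH2:7])C)C(C)(C)C` is an open chain of five heavy atoms in the sequence C3, C8, C6, N9, C7, with a double bond at each end of the chain and the two opposite formal charges on the adjacent central pair. The tert-butyl group stands on the middle atom of this chain, and the methyl group on its neighbour. C3 and C7, the two ends, carry hydrogens alone. Between the two sides of the reaction, C7-C3 forms and joins these ends. C8-C3 drops to a single bond, N9-C7 drops to a single bond, and C6-C8 rises to a double bond. No bond is drawn as breaking, and no hydrogen changes its place. The product `C[N:9]1[CH2:7][CH2:3][CH:8]=[C:6]1C(C)(C)C` is a neutral five-membered ring of N9, C7, C3, C8 and C6, with its one double bond at C6 and C8; C6 keeps the tert-butyl group and N9 keeps the methyl group.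

Barriers from the reactant at its lowest located minimum, in electronic energy, in the gas phase, on geometries optimised at B3LYP-D3(BJ)/def2-SVP. This step's barrier reads 6.3 kcal/mol at B3LYP-D3(BJ)/def2-SVP and 4.7 kcal/mol at ωB97M-V/def2-TZVP, a move by -1.6 kcal/mol. Its class, 49 steps computed alike, has a median of -1.6 kcal/mol for that change, with eight of ten from -1.9 kcal/mol to -0.7 kcal/mol: this step lies inside that span. In eight of ten or more of these steps the class's median, added to the barrier at B3LYP-D3(BJ)/def2-SVP, gave the barrier at ωB97M-V/def2-TZVP to within 0.9 kcal/mol: on a next step of the class computed alike allow for that much. For this step too the sum came within the allowance: 4.7 kcal/mol, 0.0 kcal/mol from its barrier at ωB97M-V/def2-TZVP; taken as it is, the barrier at B3LYP-D3(BJ)/def2-SVP misses that at ωB97M-V/def2-TZVP by 1.6 kcal/mol; this step is one of the 49 steps counted.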